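Which bonds change in `C1CCS[C@@H]2CCC[C@H]([N:6]2[C@H]1NC(=O)[C@@H](S)Cc1ccccc1)C(=O)O.[CH3:3][Cl:7]>>O=C(N[C@H]1CCCS[C@@H]2CCC[C@@H](C(=O)O)[N@+:6]12[CH3:3])[C@@H](S)Cc1ccccc1.[Cl-:7]`, and what is the barrier?

Let's start with the bonds. N6-C3 forms and C3-Cl7 breaks, and those two bonds are the whole change. Both of them involve C3, the methyl carbon of the chloromethane. The step is a substitution of halide by a tertiary amine.

Now look at what surrounds the reacting atoms. The substrate is bicyclic: a six-membered ring is fused to a seven-membered ring that holds a sulfur atom. N6 carries no hydrogen and is bonded to three ring carbons. One of them bears the carboxylic acid group, one bears the amide nitrogen, and one bears the sulfur. C3 has three hydrogens and Cl7 as its neighbours. In the product, N6 has four carbon neighbours and a formal positive charge, and Cl7 is a chloride anion.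

That leaves several open questions, so let's take them one at a time. How long is each bond on the side where it exists? The computation finds a C3-Cl7 distance of 1.79 Å at the path's reactant end and an N6-C3 distance of 1.51 Å at the end of the path.

And at the transition state? The optimised structure there has lengths of 1.96 Å for N6-C3 and 2.39 Å for C3-Cl7 at the transition state, with N6-C3-Cl7 at 168° in the transition state.

How much bonding does each of the two carry? Here, GFN2-xTB yielded both the charges and the Wiberg bond orders. On that scale the two bonds show a bond order of 0.42 for N6-C3 at the transition state and a bond order of 0.48 for C3-Cl7.

Which partner gives electrons? The substrate has given up charge at the transition state, and the chloromethane has taken up charge at the transition state.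

Finally, what does reaching this saddle point cost? For the energies, the scale is gas-phase free energy (low modes treated after Grimme, 1 atm and 298 K), from the separated molecules, except where stated. Coordinates and energies were taken from the neural network potential OrbMol v2. This step has a barrier that comes to 41.6 kcal/mol. A single starting conformer lies behind the barrier. The potential imitates ωB97M-V/def2-TZVPD.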